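Start with what is on the page. The azide `N#CC[N:5]=[N+:1]=[N-:2]` carries a cyanomethyl group on N5, and its far end, N2, has no substituent, with N1 between them. The alkene `COC(OC)/[CH:8]=[CH:6]/C` has a methyl group on C6 and a dimethoxymethyl group on C8, and each of these two carbons keeps one hydrogen.

These four reacting atoms can pair up in two ways. On path 2, N5-C8 forms and N2-C6 forms, and the product is `COC(OC)[C@@H:8]1[C@@H:6](C)[N:2]=[N:1][N:5]1CC#N`. There the cyanomethyl nitrogen stands next to the carbon bearing the acetal group. On path 1, N5-C6 forms and N2-C8 forms, and the product is `COC(OC)[C@H:8]1[N:2]=[N:1][N:5](CC#N)[C@@H:6]1C`. There the cyanomethyl nitrogen stands next to the carbon bearing the methyl group. Both products are five-membered rings with three nitrogens in a row. In both, the double bond between C6 and C8 drops to a single bond, as does the double bond between N5 and N1.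

The forecaster reasoned that the cyanomethyl group would pull electron density out of the azide and that the alkene would be mildly electron-rich. It reasoned, mistakenly, that N2 would act as the nucleophilic end and N5 as the electrophilic end; in an azide the substituted nitrogen, here N5, is the nucleophilic end and the terminal nitrogen the electrophilic one. The forecaster thought that the carbon bonding to N5 would take on partial positive character. It argued that a methyl group would stabilise that charge better than the acetal-bearing carbon would. It held that the two oxygens of the acetal should pull inductively and leave C8 the more electrophilic carbon, but this ranking is probably mistaken, as such a pull tends to make the far carbon, C6, the more electrophilic one. The forecaster expected the methyl group on C6 to sit more easily beside the cyanomethyl group than the dimethoxymethyl group on C8 would. The forecaster expected that path 1 would have the clearly lower barrier, with N5 going to C6 and N2 going to C8.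

Unless something else is named, barriers are counted from the separated molecules and given in electronic energy, in the gas phase, at ωB97M-V/def2-TZVP//B3LYP-D3(BJ)/def2-SVP. As to the two barriers, the blind forecast that path 1 would have the lower barrier does not hold: the barrier in electronic energy above the separated molecules at ωB97M-V/def2-TZVP//B3LYP-D3(BJ)/def2-SVP in the gas phase on path 2, 17.9 kcal/mol, and that on path 1, 17.6 kcal/mol, are about the same.

Now the transition states. In both, the reacting atoms form a ring of five atoms. By bond order is meant the Wiberg bond order in the IAO basis, by charge the IAO charge, at B3LYP-D3(BJ)/def2-SVP. The transition state is early in both paths. The new bonds tell how far each path has come. N5-C8 stands at 31% of its change in bond order at the transition state of path 2, and N2-C6 stands at 37% of its change in bond order. Across the fork, N5-C6 stands at 30% of its change in bond order at the transition state of path 1, and N2-C8 stands at 35% of its change in bond order.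

Side by side, the barrier in electronic energy above the separated molecules at ωB97M-V/def2-TZVP//B3LYP-D3(BJ)/def2-SVP in the gas phase of path 1 and that of path 2 lie 0.3 kcal/mol apart, which counts as about the same. Path 1 and path 2 lie too close to name a winner.

What about the charges at these two saddle points? The two paths are about the same in the charge on N5 and the charge on N2, all at the transition state. Next come the alkene carbons. Path 2 shows a charge of -0.11 e on C8 at the transition state of path 2 and a charge of -0.12 e on C6. Path 1 shows a charge of -0.07 e on C6 at the transition state of path 1 and a charge of -0.17 e on C8.

For the ring products themselves, the reaction energy in electronic energy between the separate, relaxed molecules of the two sides at ωB97M-V/def2-TZVP//B3LYP-D3(BJ)/def2-SVP in the gas phase on path 2, -36.1 kcal/mol, and that on path 1, -36.7 kcal/mol, are about the same. One last comparison of the two barriers: the barrier in electronic energy above the separated molecules at B3LYP-D3(BJ)/def2-SVP in the gas phase on path 2, 10.8 kcal/mol, and that on path 1, 11.2 kcal/mol, are about the same.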